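The reactant `[CH2:5]=[C:4](C)[C:3](C)=[C:9](N)N` is an open chain of four reacting carbons, C5, C4, C3 and C9. C5 is a terminal methylene end. C4 and C3 each carry one methyl group, and C9 carries two amino groups. In the product `CC1=C(C)C(N)(N)C1` the same four carbons make up a four-membered ring. The labelled reaction is `C[C:4](=[CH2:5])[C:3](C)=[C:9](N)N>>C[C:4]1=[C:3](C)[C:9](N)(N)[CH2:5]1`. C9-C5 forms as the new ring bond. C9-C3 drops to a single bond, C3-C4 rises to a double bond, and C4-C5 drops to a single bond. After closure C9 is a tetrahedral carbon that still holds both amino groups, and the remaining double bond of the ring bears both methyl groups. The reacting atoms at the transition state form a ring of four atoms.

What would one expect from the structures alone? The forecaster reasoned that the two amino groups push charge through the chain toward C5, which should ease the closure. The forecaster argued that the same amino groups would lose their conjugation once C9 becomes tetrahedral. It reasoned that a small ring in place of a conjugated diene should make the closure uphill. The forecaster concluded that the cost would be high and that the polarization would offset it only in part. The forecaster reasoned that an endothermic closure should put the transition state toward the product side, with the new bond forming late. The forecaster pictured the turning of the two chain ends and the making of the bond as one motion over one saddle, so the path was expected to run without a break.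

The path is now followed from the reactant end, with the distance between the two chain ends as the quantity to watch. On conventions, the level is B3LYP-D3(BJ)/def2-SVP in the gas phase and the energies are given in electronic energy, unless something else is named; a barrier is counted from the minimum at the reactant end of the path, and bond orders are Wiberg bond orders in the IAO basis. At a point on the way up, the calculation gives the following position of the ends: 26% into the stretch of the path in which the bonds change, the electronic energy at B3LYP-D3(BJ)/def2-SVP in the gas phase stands at 34.1 kcal/mol above the minimum at the reactant end of the path; C9-C5 is 2.50 Å long (bond order 0.18). The next thing to look for is the top of the profile. According to the calculation, the transition state comes at 53% of the stretch of the path in which the bonds change. The climb comes out as a 41.7 kcal/mol barrier in electronic energy above the minimum at the reactant end of the path at B3LYP-D3(BJ)/def2-SVP in the gas phase. Single-point energies on the same geometries give a 42.6 kcal/mol barrier in electronic energy above the minimum at the reactant end of the path at ωB97M-V/def2-TZVP//B3LYP-D3(BJ)/def2-SVP in the gas phase. On the height, the blind forecast of 36.0 kcal/mol for the barrier in electronic energy above the minimum at the reactant end of the path at B3LYP-D3(BJ)/def2-SVP in the gas phase came out 5.7 kcal/mol too low. On the place of the saddle, the blind forecast that the transition state would be late does not hold: judged by how far the bond changes have come, the transition state is central. Beyond the saddle the question is where the ring bond stands at the end of the stretch, and the calculation finds that 99% into the stretch of the path in which the bonds change, the electronic energy at B3LYP-D3(BJ)/def2-SVP in the gas phase stands at 23.4 kcal/mol above the minimum at the reactant end of the path; C9-C5 is 1.68 Å long (bond order 0.88). As for the course of the bond changes, the blind forecast that the path would run in one stage holds: along the path the bonds change in one stage.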